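The bonds to be made and broken can all be read from one line, with the reacting atoms labelled: `c1ccc(-[c:9]2[n:1][n:6][n:2](C3CC3)[n:3]2)cc1>>c1ccc([C:9]#[N+:3][N-:2]C2CC2)cc1.[N:1]#[N:6]`. As drawn, from left to right, this step is a loss of dinitrogen from a 2,5-disubstituted tetrazole to a nitrile imine.

Take the left side, `c1ccc(-[c:9]2[n:1][n:6][n:2](C3CC3)[n:3]2)cc1`, as a bench chemist takes any drawing. It is a neutral five-membered ring of one carbon and four nitrogens, and going round it the atoms run C9, N1, N6, N2, N3 and back to C9. C9 carries a phenyl group. N2 carries a cyclopropyl group, and N1, N6 and N3 carry nothing beyond their ring neighbours. In the ring, then, C9 and N2 each have three bonded partners, and the other three nitrogens have two.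

Two ring bonds have to go: C9-N1 breaks and N2-N6 breaks. These are the two bonds that flank the N6-N1 pair, and cutting both releases N1 and N6 from the ring as a unit. No bond has to be made between atoms that were apart on the left side. The bonds that change otherwise are C9-N3 and N6-N1, and each joins atoms that are already neighbours in the ring. The phenyl group and the three-membered cyclopropyl ring take part in none of these changes.

On the right side the ring is gone. N1 and N6 leave as `N#N`, joined by a triple bond. The open chain `[C:9](#[N+:3][N-:2]C1CC1)c1ccccc1` has a new triple bond between C9 and N3, with a formal positive charge on N3 and a formal negative charge on N2.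

Geometries from B3LYP-D3(BJ)/def2-SVP; on them electronic energies in the gas phase, barriers from the minimum at the reactant end of the path. At M06-2X/def2-TZVP this step's barrier is 50.2 kcal/mol, at ωB97M-V/def2-TZVP 51.4 kcal/mol: a move by +1.2 kcal/mol. Over 59 steps of the class, computed alike, that change has a median of +1.3 kcal/mol; its middle eight tenths run from +0.9 kcal/mol to +1.5 kcal/mol: this step lies inside that span. A next step of this class computed alike: its barrier at M06-2X/def2-TZVP plus the class's median, give or take 0.4 kcal/mol, is what to expect at ωB97M-V/def2-TZVP: it held in eight of ten or more of these steps. This step's own sum, 51.5 kcal/mol, misses its barrier at ωB97M-V/def2-TZVP by 0.1 kcal/mol: within the allowance; with nothing added the two barriers lie 1.2 kcal/mol apart; this step is itself among the 59 steps counted.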